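Read the drawing first: `C/[C:9](=[CH:5]/[C:3](c1ccoc1)=[O:8])[O:6][SiH3:7]>>C[C:9](/[CH:5]=[C:3](/c1ccoc1)[O:8][SiH3:7])=[O:6]`. On the left, C9 carries a methyl group and O6, and O6 carries the silyl group. C9 is double-bonded to C5. C5 is joined to C3, and C3 carries the furan ring and the carbonyl oxygen O8. On the right, the silyl group sits on O8, and C9 is a carbonyl carbon with its methyl group.

So O8-Si7 forms and O6-Si7 breaks. C3-C5 rises to a double bond, and so does C9-O6. O8-C3 drops to a single bond, and so does C5-C9. The step drawn here, read from left to right, is a 1,5-shift of a silyl group between the two oxygens of a silyl enol ether of a 1,3-dicarbonyl compound.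

Before any number, I take the forecaster's line. The forecaster pictured silicon bridging both oxygens. It reasoned that silicon would accept a fifth ligand readily. It expected the carbon skeleton between the oxygens to stay conjugated throughout. It thought a silyl group with three hydrogens should be electronically flexible at silicon.

Then the two ends. The forecaster reasoned that the furan ring would conjugate well with the carbonyl on the left. It expected the ring on the right to push electron density into an enol already rich in it. It thought the methyl group should help the enol double bond of the reactant slightly. The forecaster concluded that the reactant would be a little more stable, and that the shift would run mildly uphill.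

Now I need a convention. Barriers are counted from the reactant at its lowest located minimum; unless something else is named they are given in electronic energy, in the gas phase, at ωB97M-V/def2-TZVP//B3LYP-D3(BJ)/def2-SVP. The calculation gives a barrier of 3.4 kcal/mol in electronic energy above the reactant at its lowest located minimum at ωB97M-V/def2-TZVP//B3LYP-D3(BJ)/def2-SVP in the gas phase. On the climb itself, the blind forecast of 21.0 kcal/mol for the barrier in electronic energy above the reactant at its lowest located minimum at ωB97M-V/def2-TZVP//B3LYP-D3(BJ)/def2-SVP in the gas phase came out 17.6 kcal/mol too high.

That is the bare electronic number, and I go on from it. Next I have a barrier of 3.3 kcal/mol in electronic energy with zero-point energy above the reactant at its lowest located minimum at ωB97M-V/def2-TZVP//B3LYP-D3(BJ)/def2-SVP in the gas phase. The enthalpy of activation is the difference in enthalpy between the saddle point and the reactant, with the zero-point and thermal terms included and entropy left out. For this step I write down a barrier of 2.7 kcal/mol in enthalpy above the reactant at its lowest located minimum at ωB97M-V/def2-TZVP//B3LYP-D3(BJ)/def2-SVP in the gas phase. Then I commit to a barrier of 4.9 kcal/mol in free energy (harmonic, 1 atm) above the reactant at its lowest located minimum at ωB97M-V/def2-TZVP//B3LYP-D3(BJ)/def2-SVP in the gas phase. The standard state comes next, and I note a barrier of 4.9 kcal/mol in free energy (harmonic, 1 M) above the reactant at its lowest located minimum at ωB97M-V/def2-TZVP//B3LYP-D3(BJ)/def2-SVP in the gas phase. One more switch gives a barrier of 4.1 kcal/mol in free energy (low modes after Grimme, 1 atm) above the reactant at its lowest located minimum at ωB97M-V/def2-TZVP//B3LYP-D3(BJ)/def2-SVP in the gas phase. The other standard state gives a barrier of 4.1 kcal/mol in free energy (low modes after Grimme, 1 M) above the reactant at its lowest located minimum at ωB97M-V/def2-TZVP//B3LYP-D3(BJ)/def2-SVP in the gas phase.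

Now I keep the structures fixed and swap the method. On the geometries optimised at B3LYP-D3(BJ)/def2-SVP, the saddle point's and those of the minima on both sides, the barrier in electronic energy above the reactant at its lowest located minimum in the gas phase comes to 3.7 kcal/mol at B3LYP-D3(BJ)/def2-SVP, 3.1 kcal/mol at B3LYP/6-31G(d), 2.7 kcal/mol at M06-2X/6-31G(d), 2.5 kcal/mol at PBE0-D3(BJ)/def2-SVP and 3.4 kcal/mol at ωB97M-V/def2-TZVP. I take the comparisons one at a time. Set against B3LYP-D3(BJ)/def2-SVP, B3LYP/6-31G(d)//B3LYP-D3(BJ)/def2-SVP moves the barrier, counted from the reactant at its lowest located minimum, by 0.6 kcal/mol, which counts as about the same, both in electronic energy in the gas phase. Next, set against B3LYP-D3(BJ)/def2-SVP, M06-2X/6-31G(d)//B3LYP-D3(BJ)/def2-SVP moves the barrier, counted from the reactant at its lowest located minimum, by 1.0 kcal/mol, which counts as about the same, both in electronic energy in the gas phase. Last, set against B3LYP-D3(BJ)/def2-SVP, PBE0-D3(BJ)/def2-SVP//B3LYP-D3(BJ)/def2-SVP lowers the barrier, counted from the reactant at its lowest located minimum, by 1.2 kcal/mol, both in electronic energy in the gas phase.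

I turn to where the step leads. The path ends with a reaction energy in electronic energy between the minima at the two ends of the path at ωB97M-V/def2-TZVP//B3LYP-D3(BJ)/def2-SVP in the gas phase that comes to 0.1 kcal/mol. The geometry's own method has a reaction energy in electronic energy between the minima at the two ends of the path at B3LYP-D3(BJ)/def2-SVP in the gas phase that comes to -0.1 kcal/mol. The calculation also holds a reaction energy in electronic energy between the separate, relaxed molecules of the two sides at ωB97M-V/def2-TZVP//B3LYP-D3(BJ)/def2-SVP in the gas phase that comes to 0.2 kcal/mol. The blind forecast of 2.0 kcal/mol for the reaction energy in electronic energy between the separate, relaxed molecules of the two sides at ωB97M-V/def2-TZVP//B3LYP-D3(BJ)/def2-SVP in the gas phase came out 1.8 kcal/mol too high, which counts as a hit.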